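Question: for the exchange `C[CH:5](C)C.N[NH:8][CH:2]=O>>C[C:5](C)(C)[CH:2]=O.N[NH2:8]`, how high is the barrier, how long are the two forming bonds at the transition state, and where does that transition state lie between the two sides?

The forecaster thought at once of a four-membered ring of reacting atoms. It reasoned that the two breaking and the two forming bonds would all have to sit in that one small ring. The forecaster pictured H5 bridging two heavy atoms there, and it pictured C2 gripped by carbon and by nitrogen alike. The forecaster reasoned that nothing in the structures should make this arrangement cheaper. It argued that the tertiary hydrogen would have no polar activation. It thought that the bond from N8 to C2 should cost more to break than an ordinary single bond, since the forecaster assumed that the nitrogen lone pair is delocalised into the carbonyl group. The amino group next to N8 was expected to make that nitrogen a somewhat better acceptor of hydrogen, but the forecaster judged that this effect would count for little. On the balance of bonds, the forecaster reasoned that what is given up and what is won should about cancel. From such a balance the forecaster concluded that the transition state would be central. For the barrier it expected a very large value, of the kind it would assign to an exchange of single bonds between neutral, unactivated partners. The new carbon-carbon bond was expected to be long at the saddle point, and the new bond from nitrogen to hydrogen was expected to be partly made.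

What the drawn structures themselves say is brief. In `C[CH:5](C)C` the tertiary carbon C5 carries three methyl groups and H5. In `N[NH:8][CH:2]=O` the nitrogen N8 stands between an amino group and the formyl carbon C2. Between reactants and products, C5-H5 breaks and N8-C2 breaks, while C5-C2 forms and H5-N8 forms. The products are `CC(C)(C)C=O` and `NN`. The four reacting atoms form a ring of four at the transition state.

The RGD1 data set reports no path followed from this saddle point at a DFT level; it assigned the saddle point to this reaction with a trained classifier. The saddle point and the energies are the set's: electronic energies at B3LYP-D3/TZVP in the gas phase, each side as the set optimised it, each molecule on its own. Ours, at B3LYP-D3(BJ)/def2-SVP on the set's geometries, are the bond orders (Wiberg, IAO basis) and the IAO charges.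

The geometry comes before the energies, and the carbon-carbon contact is taken up at the head of it. The optimised saddle point has a C5-C2 distance of 2.18 Å at the transition state. On this distance, the forecast of 2.10 Å for C5-C2 came out 0.08 Å too short, which counts as a hit. The hydrogen in the ring is described by two lengths, an H5-N8 distance of 1.20 Å and a C5-H5 distance of 1.55 Å. The forecast of 1.35 Å for H5-N8 came out 0.15 Å too long, which counts as a hit. The remaining side of the ring shows an N8-C2 distance of 1.60 Å.

The bond orders tell how much of each change is present in this one picture. For the two forming bonds: C5-C2 has made 38% of its change in bond order, and H5-N8 has made 55% of its change in bond order. For the two breaking bonds: C5-H5 has made 74% of its change in bond order, and N8-C2 has made 40% of its change in bond order. Across the whole ring, the four forming and breaking bonds have made 52% of their change in bond order on average. As to the place of the saddle point between the two sides, the blind forecast that the transition state would be central holds: the transition state is central.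

The energies remain. Comparing products with reactants, the calculation finds a reaction energy that comes to 17.9 kcal/mol. At this level, the exchange is more uphill than the forecaster expected in guessing that the bonds given up and won would about cancel. The back reaction faces a 61.3 kcal/mol reverse barrier above the separate products. In the forward direction the saddle point stands at a barrier of 79.2 kcal/mol above the separate reactants. For this last quantity, the blind forecast of 78.0 kcal/mol for the barrier came out 1.2 kcal/mol too low, which counts as a hit.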